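`ClC(Cl)(Cl)[C:8](=[NH:6])[O:5][CH2:9]/[CH:1]=[CH:3]/Br`

I start with the reacting atoms. C8 carries the trichloromethyl group, a double bond to N6 and a single bond to O5. O5 sits on the methylene carbon C9. C9 is joined to C1, and C1 is double-bonded to C3, which bears the bromine. Here is the step as drawn: `ClC(Cl)(Cl)[C:8](=[NH:6])[O:5][CH2:9]/[CH:1]=[CH:3]/Br>>ClC(Cl)(Cl)[C:8]([NH:6][C@H:3](Br)[CH:1]=[CH2:9])=[O:5]`

Now I read the changes off the drawing. N6-C3 forms. O5-C9 breaks. C8-O5 rises to a double bond, and so does C9-C1. N6-C8 drops to a single bond, and so does C1-C3. C3 ends up holding both the bromine and the nitrogen. The step drawn here, read from left to right, is a [3,3]-sigmatropic rearrangement of an allylic imidate to an amide (the Overman type). At the saddle point the reacting atoms form a ring of six atoms, a chair.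

So there is one saddle point to deal with. How high is its barrier? Is that one number or several? Which kind of energy am I quoting, and from where do I count? I fix the convention before I write any energy: unless the sentence names something else, read every energy as electronic energy at ωB97M-V/def2-TZVP on geometries from B3LYP-D3(BJ)/def2-SVP in the gas phase and every barrier as measured from the reactant at its lowest located minimum.

I take the bare electronic energy as my base. The step has a barrier of 38.0 kcal/mol at ωB97M-V/def2-TZVP//B3LYP-D3(BJ)/def2-SVP in the gas phase, in electronic energy, above the reactant at its lowest located minimum. I go to the next kind of energy. With zero-point energy included, I write down a barrier of 36.7 kcal/mol at ωB97M-V/def2-TZVP//B3LYP-D3(BJ)/def2-SVP in the gas phase, in electronic energy with zero-point energy, above the reactant at its lowest located minimum. Enthalpy is my next stop, and there the calculation has a barrier of 36.2 kcal/mol at ωB97M-V/def2-TZVP//B3LYP-D3(BJ)/def2-SVP in the gas phase, in enthalpy, above the reactant at its lowest located minimum. Now I turn to free energy, and I note a barrier of 38.5 kcal/mol at ωB97M-V/def2-TZVP//B3LYP-D3(BJ)/def2-SVP in the gas phase, in free energy (harmonic, 1 atm), above the reactant at its lowest located minimum. I change the treatment of the low modes and record a barrier of 37.8 kcal/mol at ωB97M-V/def2-TZVP//B3LYP-D3(BJ)/def2-SVP in the gas phase, in free energy (low modes after Grimme, 1 atm), above the reactant at its lowest located minimum.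

One choice remains among the kinds of energy. The standard state is the reference concentration or pressure at which each species is counted when its free energy is quoted. I switch it and write a barrier of 38.5 kcal/mol at ωB97M-V/def2-TZVP//B3LYP-D3(BJ)/def2-SVP in the gas phase, in free energy (harmonic, 1 M), above the reactant at its lowest located minimum. With the low modes after Grimme on that same standard state, I get a barrier of 37.8 kcal/mol at ωB97M-V/def2-TZVP//B3LYP-D3(BJ)/def2-SVP in the gas phase, in free energy (low modes after Grimme, 1 M), above the reactant at its lowest located minimum.

Next I settle the starting point. One molecule stands on the left, so the count starts from that molecule. Is there a second starting point? The step also has a barrier of 37.8 kcal/mol at ωB97M-V/def2-TZVP//B3LYP-D3(BJ)/def2-SVP in the gas phase, in electronic energy, above the minimum at the reactant end of the path.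

Last, I look at where the step leads.

The step shows a -15.4 kcal/mol reaction energy at ωB97M-V/def2-TZVP//B3LYP-D3(BJ)/def2-SVP in the gas phase, in electronic energy, between the minima at the two ends of the path.

The same step shows a -18.9 kcal/mol reaction energy at B3LYP-D3(BJ)/def2-SVP in the gas phase, in electronic energy, between the minima at the two ends of the path.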